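What happens, bond by bond, in this boron compound with a ketone group beside the boron?

Look at the groups around the reacting atoms in the reaction as drawn: `C[B:1](C)[CH2:5][C:3](c1cccc(C#N)c1)=[O:4]>>C[B:1](C)[O:4][C:3](c1cccc(C#N)c1)=[CH2:5]`. The step drawn here, read from left to right, is a 1,3-shift of boron from carbon to oxygen in an alpha-boryl ketone.

One molecule stands on each side, and no second reagent is drawn. In the reactant, boron B1 has three bonds, all to carbon: two go to methyl groups and one goes to the methylene carbon C5. C5 bears two hydrogens and links B1 to the carbonyl carbon C3. C3 has three neighbours: C5, the carbonyl oxygen O4 through a double bond, and an aryl group. That aryl group is a benzene ring with a cyano group meta to the ring carbon joined to C3. The four atoms B1, C5, C3 and O4 form an open chain, with boron at one end and oxygen at the other, three bonds apart. No atom carries a formal charge on either side.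

The two methyl groups, the aryl group with its cyano group, and the two hydrogens on C5 are drawn the same on both sides. The changes lie along the chain, and four bonds are involved. B1-C5 breaks and B1-O4 forms, and boron now bears two methyl groups and an oxygen. C3-O4 drops to a single bond, and O4 now bridges B1 and C3. C5-C3 rises to a double bond, and C5 is now a terminal methylene end, bonded to nothing but C3 and its two hydrogens.

Counted from the reactant at its lowest located minimum; in this class one molecule passes through the saddle point; all at B3LYP-D3(BJ)/def2-SVP in the gas phase, the geometries and harmonic frequencies too. Vibrations keep half a quantum each even at absolute zero: the zero-point energy; its change on the way to the saddle point goes into the barrier. 10.2 kcal/mol in electronic energy, 10.2 kcal/mol with zero-point energy: a correction of 0.0 kcal/mol. 59 reactions of the class are counted: their median correction is -0.8 kcal/mol, and four of five run from -2.0 kcal/mol to -0.1 kcal/mol. A margin of 1.2 kcal/mol around the electronic barrier less 0.8 kcal/mol took in at least four in five of these reactions: keep it for a further reaction. Here: 10.2 kcal/mol less 0.8 kcal/mol leaves 9.4 kcal/mol, against 10.2 kcal/mol computed: 0.8 kcal/mol apart, inside the margin.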